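`C[N+:5](C)([CH2-:4])[CH2:9][C@@H:3](C)C1CC1`

H3-C4 has to be made, and H3-C3 and C9-N5 have to be broken, in the reaction `C[N+:5](C)([CH2-:4])[CH2:9][C@@H:3](C)C1CC1>>C[N:5](C)[CH3:4].C[C:3](C1CC1)=[CH2:9]`. As drawn, from left to right, this step is an alpha',beta elimination of a free ammonium ylide over five centres, the ylide carbon taking the beta hydrogen, giving an alkene and a tertiary amine. The reactant `C[N+:5](C)([CH2-:4])[CH2:9][C@@H:3](C)C1CC1` is an overall neutral molecule with two formal charges on neighbouring atoms. N5 is a quaternary nitrogen with the positive charge, and C4, a methylene carbon bonded to it, has the negative charge. Besides C4, N5 bears two methyl groups and C9, a second methylene carbon. C9 links N5 to C3, a stereocentre that bears H3, a methyl group and a cyclopropyl ring. The atoms C4, N5, C9, C3 and H3 make up a chain as drawn, with C4 and H3 at its two ends. C9-N5 is the one link between the nitrogen part and the carbon skeleton. Two neutral molecules result. In the amine `C[N:5](C)[CH3:4]`, trimethylamine, C4 is a methyl carbon holding the former H3, and N5 is an uncharged tertiary nitrogen. In the alkene `C[C:3](C1CC1)=[CH2:9]`, C3-C9 rises to a double bond, C9 is a terminal methylene carbon, and C3 bears the methyl group and the cyclopropyl ring. The class here is one where one molecule passes through the saddle point; the barriers stand above the reactant at its lowest located minimum, and B3LYP-D3(BJ)/def2-SVP supplied energies, geometries and harmonic frequencies, for an ideal gas at 298.15 K and 1 atm. The Gibbs free energy of activation is the electronic barrier plus the changes in zero-point energy and thermal enthalpy, plus the entropy term, which is minus the temperature times the change in entropy. The correction of -2.1 kcal/mol carries this step's electronic barrier, 6.8 kcal/mol, to the barrier in free energy, 4.7 kcal/mol. -0.4 kcal/mol is the entropy term by itself: translation and nearly all rotation of the single molecule carry through to the saddle point unchanged. With 35 of the class's steps counted the median correction is -2.9 kcal/mol; four in five range from -4.2 kcal/mol to -1.5 kcal/mol; the step told here lies inside that range. Once 2.9 kcal/mol was taken off, the electronic barrier came within the margin, 1.4 kcal/mol, of the barrier in free energy in at least four of five counted steps; estimate a further step likewise. Applied here the rule yields 3.9 kcal/mol, the calculation 4.7 kcal/mol; that leaves 0.8 kcal/mol, which is inside the margin.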